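The bonds to be made in `C=CC[N:9]=[N+:3]=[N-:6].C[C:8](C(=O)C(F)(F)F)=[CH2:2]>>C=CC[N:9]1[N:3]=[N:6][CH2:2][C@:8]1(C)C(=O)C(F)(F)F` are N9-C8 and N6-C2; no bond breaks, while N9-N3 drops to a single bond and C8-C2 drops to a single bond. The azide is allyl azide, a chain of three nitrogens in which N9 carries the allyl group, the central N3 bears the formal positive charge and the terminal N6 bears the formal negative charge. N6 has no substituent. The allyl group holds a carbon-carbon double bond of its own, separated from N9 by one methylene carbon. The alkene is a trifluoromethyl ketone. Its double bond joins C2, a methylene end with two hydrogens, to C8, and C8 carries a methyl group and the carbonyl group, whose carbon bears the trifluoromethyl group. At the saddle point the arrangement is s-trans: the oxygen of the carbonyl group on C8 lies on the side of its bond to C8 away from the double bond C8-C2. The product has a new ring of five atoms, three of them nitrogen and two carbon. In that ring C8 now bears a nitrogen in place of its double bond, C2 is a methylene carbon bound to nitrogen, and N3 and N6 carry no formal charge.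

We have computed 31 reactions of this reaction's class ourselves and counted them into a card (the numbers of one class's reactions, counted together); as drawn, each of them is a 1,3-dipolar cycloaddition of an azide to an alkene; all of them pair an azide with 1,1-dicyanoethene or a 1,1-disubstituted alkene; for each the path counted is the one that bonds the substituted carbon of the alkene to the substituted nitrogen of the azide. Electronic energies throughout, at ωB97M-V/def2-TZVP//B3LYP-D3(BJ)/def2-SVP in the gas phase; barriers are measured from the separated molecules. 17.8 kcal/mol is the card's median barrier, and 16.0 kcal/mol to 20.4 kcal/mol holds eight of ten of its barriers. The card checks itself: one member is left out and estimated by the median of the rest, and so each in turn; the mean miss is 1.3 kcal/mol, and for 77% of the members the estimate comes within two kcal/mol. Estimated from the other members alone, this reaction's barrier is 17.8 kcal/mol. This reaction's calculated barrier is 16.7 kcal/mol. Among the card's barriers this one lies inside the span that holds eight of ten. At 1.1 kcal/mol too high, the estimate's miss is about as large as the card's mean error of 1.3 kcal/mol. At the saddle point, in eight of ten of the card's reactions N9-C8 measures between 2.17 Å and 2.32 Å; the card's estimate is 2.21 Å, the calculated length 2.18 Å; in eight of ten of the card's reactions N6-C2 measures between 1.88 Å and 2.10 Å; the card's estimate is 2.02 Å, the calculated length 2.01 Å. Which of the two forming bonds is the longer, the estimate has right: N9-C8.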